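`COC(=O)[c:4]1c(=O)o[cH:7][cH:9][cH:3]1.CC(=O)N[CH:6]=[CH2:2]`

An ester group and a ring carbonyl sit on C4, a ring oxygen sits on C7, and an amide nitrogen sits on C6 in the reaction as drawn: `COC(=O)[c:4]1c(=O)o[cH:7][cH:9][cH:3]1.CC(=O)N[CH:6]=[CH2:2]>>COC(=O)[C@@:4]12C(=O)O[C@@H:7]([CH:9]=[CH:3]1)[C@H:6](NC(C)=O)[CH2:2]2`.

As drawn, from left to right, this step is a Diels-Alder reaction of a 2-pyrone with an alkene.

What is the pyrone? Its six-membered ring runs from C4 through C3, C9 and C7 to the ring oxygen, and from there through the lactone carbonyl carbon back to C4. C4 carries the methyl ester and no hydrogen, while C3, C9 and C7 carry one hydrogen each. As drawn, one ring double bond joins C4 and C3, and another joins C9 and C7.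

What is the alkene? Its double bond joins C6 and C2. C6 carries one hydrogen and the nitrogen of an acetamide group. C2 is the methylene end, with two hydrogens.

Which atoms of the two molecules meet? The methylene end C2 meets the ester-bearing C4, and the amide-bearing C6 meets C7, the carbon on the ring oxygen.

Which bonds change? Two bonds form: C4-C2 and C7-C6. C3-C9 rises to a double bond. C4-C3 drops to a single bond, C9-C7 drops to a single bond and C2-C6 drops to a single bond.

What is new in the product, `COC(=O)[C@:4]12[CH:3]=[CH:9][C@H:7](OC1=O)[C@H:6](NC(C)=O)[CH2:2]2`? A six-membered carbon ring is new, spanned by a bridge of the lactone carbonyl carbon and oxygen. C4 now bears four carbon neighbours, and C7 bears the ring oxygen, two carbon neighbours and one hydrogen.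

The two barriers are taken from the separated molecules; one level serves throughout, B3LYP-D3(BJ)/def2-SVP, for geometries and harmonic frequencies too; free energies are for ideal gases at 1 atm each, 298.15 K; in this class two molecules meet at the saddle point. A Gibbs free energy of activation adds to the electronic barrier the changes in zero-point energy, thermal enthalpy and, times minus the temperature, entropy. +15.9 kcal/mol: that is the correction of this step, whose barrier is 15.3 kcal/mol in electronic energy and 31.2 kcal/mol in free energy. Taken alone the entropy term amounts to +15.2 kcal/mol; joining two freely moving molecules into one unit at the saddle point trades translation and rotation for vibration. In the 180 steps counted for this class the median correction is +15.5 kcal/mol, four in five from +14.8 kcal/mol to +16.3 kcal/mol; this step's correction lies inside that range. To estimate a further step of this class, add 15.5 kcal/mol to its electronic barrier and expect to be within 0.8 kcal/mol, as for at least four in five counted steps. Checked on this step itself: 30.8 kcal/mol from the rule, 31.2 kcal/mol from the calculation, a distance of 0.4 kcal/mol, inside the margin.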